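Look first at what sits on the reacting atoms of `COC(=O)[N-:1][N+:8](C)=[CH2:7]`. N1 carries the formal negative charge and is bonded to the carbonyl carbon of a methyl ester group. N8 carries the formal positive charge and a methyl group. C7 is a bare methylene end. The partner, `[CH2:9]=[CH2:5]`, has nothing but hydrogens on C9 and C5.

What has to happen? C7-C9 forms and N1-C5 forms, and the product `COC(=O)N1CCCN1C` is a five-membered ring with two neighbouring nitrogens.

How high would you set the climb from the drawing alone? The forecaster reasoned that the ester group spreads the negative charge of N1 into its carbonyl, so that the dipole should be stabilised and the barrier should go up. It thought that the plain alkene would bring no electronic pairing with the dipole to ease the climb. It expected the bending of the dipole toward the two alkene carbons to be the main cost. For the reaction energy, the forecaster argued that two pi bonds would be traded for two sigma bonds with a large release of energy, which it expected to be offset in part by weakened ester conjugation.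

Now you need a convention: unless something else is named, an energy here is an electronic energy at ωB97M-V/def2-TZVP on geometries from B3LYP-D3(BJ)/def2-SVP in the gas phase, and a barrier is counted from the separated molecules. For this saddle point the calculation gives a barrier of 5.5 kcal/mol in electronic energy above the separated molecules at ωB97M-V/def2-TZVP//B3LYP-D3(BJ)/def2-SVP in the gas phase. On the height of the climb: the blind forecast of 17.0 kcal/mol for the barrier in electronic energy above the separated molecules at ωB97M-V/def2-TZVP//B3LYP-D3(BJ)/def2-SVP in the gas phase came out 11.5 kcal/mol too high. The ring itself comes with a -53.4 kcal/mol reaction energy in electronic energy between the separate, relaxed molecules of the two sides at ωB97M-V/def2-TZVP//B3LYP-D3(BJ)/def2-SVP in the gas phase. The blind forecast of -38.0 kcal/mol for the reaction energy in electronic energy between the separate, relaxed molecules of the two sides at ωB97M-V/def2-TZVP//B3LYP-D3(BJ)/def2-SVP in the gas phase came out 15.4 kcal/mol too high.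

From where else can you count? The two partners form a complex, and from that zero you find a barrier of 9.5 kcal/mol in electronic energy above the complex of the two partners at ωB97M-V/def2-TZVP//B3LYP-D3(BJ)/def2-SVP in the gas phase.

What do other levels make of the same geometries? Set side by side, keeping the structures of the saddle point and of the minima on both sides as B3LYP-D3(BJ)/def2-SVP gave them, the barrier in electronic energy above the separated molecules in the gas phase is 0.5 kcal/mol at B3LYP-D3(BJ)/def2-SVP, 0.6 kcal/mol at B3LYP-D3(BJ)/6-31G(d), 6.0 kcal/mol at M06-2X/def2-TZVP and 5.5 kcal/mol at ωB97M-V/def2-TZVP. Against the geometry's own level, going from B3LYP-D3(BJ)/def2-SVP to M06-2X/def2-TZVP//B3LYP-D3(BJ)/def2-SVP, in electronic energy in the gas phase, raises the barrier, counted from the separated molecules, by 5.5 kcal/mol.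

And a surrounding medium? For acetonitrile, going from the gas phase to the SMD (solvation model based on density) continuum model of acetonitrile at B3LYP-D3(BJ)/def2-SVP, in electronic energy, raises the barrier, counted from the separated molecules, by 1.8 kcal/mol. For toluene, going from the gas phase to the SMD (solvation model based on density) continuum model of toluene at B3LYP-D3(BJ)/def2-SVP, in electronic energy, moves the barrier, counted from the separated molecules, by 0.3 kcal/mol, which counts as about the same.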